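The reaction as drawn, `COC(=O)[C:9](C#N)=[N+:3]=[N-:5].COC[C:8]#[CH:1]>>COC[C:8]1=[CH:1][C@:9](C#N)(C(=O)OC)[N:3]=[N:5]1`, places an ester group and a cyano group on the diazo carbon C9 and a methoxymethyl group on the alkyne carbon C8, while the other alkyne carbon, C1, carries a single hydrogen. The step drawn here, read from left to right, is a 1,3-dipolar cycloaddition of a diazo compound to an alkyne. In the diazo compound, C9 is doubly bonded to N3, which bears the formal positive charge, and N3 is bonded to the terminal atom N5, which bears the formal negative charge. The ester group is a methyl ester attached to C9 through its carbonyl carbon, and the cyano group is attached through its own carbon, so C9 carries no hydrogen. The alkyne is a terminal one: C1 and C8 are joined by a triple bond, and C8 is attached to the methylene carbon of the methoxymethyl group, whose oxygen bears a methyl group. Two bonds form in this step. The new bond C9-C1 joins the diazo carbon to the hydrogen-bearing end of the alkyne, and the new bond N5-C8 joins the terminal nitrogen to the alkyne carbon that carries the methoxymethyl group. No bond breaks. In the same step C9-N3 drops to a single bond, and the triple bond C1-C8 drops to a double bond. The product holds a new uncharged ring of five atoms, C9, N3, N5, C8 and C1, with double bonds between N3 and N5 and between C1 and C8. In this ring C9 is a stereocentre bearing the ester group and the cyano group, and C1 keeps its hydrogen. The geometries come from B3LYP-D3(BJ)/def2-SVP; the barriers, electronic energies in the gas phase, count from the separated molecules. At B3LYP/def2-SVP this step's barrier is 22.0 kcal/mol, at B3LYP-D3(BJ)/def2-SVP 15.0 kcal/mol: a move by -7.0 kcal/mol. The 226 steps of its class computed alike show -7.9 kcal/mol in the median for that change, eight of ten between -9.7 kcal/mol and -6.2 kcal/mol: this step lies inside that span. What to allow for on a next step of this class computed alike: 1.8 kcal/mol around the barrier at B3LYP/def2-SVP with the class's median added, as in eight of ten or more of these steps. This step's own sum, 14.1 kcal/mol, misses its barrier at B3LYP-D3(BJ)/def2-SVP by 0.9 kcal/mol: within the allowance.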